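How high a barrier stands between these two structures? `[nH]1c2ccccc2c(c1)/C=N/Nc1scc(n1)-c1c(OC[CH:8]=[CH2:1])[c:7]cc(c1)OC>>N(/Nc1scc(-c2cc(c[c:7]3c2OC[C@@H:8]3[CH2:1])OC)n1)=C\c1c[nH]c2ccccc12` This is an attack of an aryl radical on an allyl group that closes a five-membered ring.

Read the left side with me. C7 is a carbon of the benzene ring and carries the unpaired electron. Its neighbour in the ring bears the oxygen of the allyl group, and the chain runs from that oxygen through a methylene group to C8 and on to C1. The next ring carbon bears the thiazole ring, and a methoxy group sits two ring atoms from C7.

What has to change? C8-C7 forms, and no bond breaks in the drawing. C1-C8 turns into a single bond. In the product, C1 is a methylene end bearing the unpaired electron, and C8 is a stereocentre in the new ring. Keep your eye on those two bonds.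

Begin with the alkene of the allyl group, which has C1-C8 of length 1.32 Å in the path's first minimum. What do you find at the transition state? The computation finds C8-C7 at 2.33 Å in the transition state, next to C1-C8 measuring 1.34 Å at the saddle point. And in the product? You read C8-C7 measuring 1.52 Å in the path's last minimum, beside C1-C8 at 1.48 Å at the end of the path.

Now for the question we opened with. For the energies, gas-phase free energy (Grimme's treatment of low modes, 298 K, 1 atm) is meant, counted from the starting minimum. OrbMol v2 (a neural network potential) provided the energies and coordinates. The ring closure has a barrier of 3.0 kcal/mol. And where does the step finish? It comes with a -34.3 kcal/mol reaction energy, between the minima at either end. The barrier comes from a single initial conformer. The potential was fitted to ωB97M-V/def2-TZVPD.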